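The bonds at stake carry their labels in the scheme `C[CH:7]=[C:1]=O.CC(C)C=[C:8]=[O:3]>>CC(C)/C=[C:8]1/[C@H:7](C)[C:1](=O)[O:3]1`: C7-C8 and C1-O3 are new, and C7-C1 and C8-O3 are double on the left and single on the right.

As drawn, from left to right, this step is a [2+2] cycloaddition of two ketenes to a 4-alkylidene beta-lactone (the diketene type).

Take the left side the way you would read two bottles on a shelf. The ketene `C[CH:7]=[C:1]=O` has a methyl group and a hydrogen on its end carbon, C7. Its middle carbon, C1, is double-bonded to C7 and to an oxygen that has no label. The ketene `CC(C)C=[C:8]=[O:3]` has C8 as its middle carbon and O3 as its oxygen. The other carbon double-bonded to C8 has no label, and it bears one hydrogen and an isopropyl group.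

Now the right side. The product is `CC(C)/C=[C:8]1/[C@H:7](C)[C:1](=O)[O:3]1`. Its ring is four-membered. Going round it, you meet C8, C7, C1 and O3, and then you are back at C8.

C7-C8 forms between the end carbon of the methyl ketene and the middle carbon of the isopropyl ketene. C1-O3 closes the ring, joining the middle carbon of the methyl ketene to the oxygen of the isopropyl ketene. C7-C1 drops to a single bond. C8-O3 drops to a single bond. Neither molecule loses an atom: every atom of both ketenes is still there in the product.

Here is what each reacting atom bears at the end. C7 keeps its methyl group and its hydrogen, and it is drawn as a defined stereocentre. C1 keeps its oxygen as the carbonyl group of the lactone. C8 keeps its double bond to the carbon bearing the isopropyl group, and that double bond now stands outside the ring. O3 is the ring oxygen, with single bonds to C8 and C1. Of the four reacting atoms, C7 alone has an alkyl group directly on it, and the isopropyl group stands one carbon away from C8.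

A path was followed from the saddle point of this step down to both ends.

At B3LYP-D3(BJ)/def2-SVP in the gas phase: electronic energies, counted from the complex of the two partners; a bond's progress is the share made of its change in Wiberg bond order between the path's two ends.

This step's barrier is 20.9 kcal/mol and its reaction energy -28.0 kcal/mol.

The saddle point has C7-C8 at 1.69 Å (bond order 0.66) and C1-O3 at 2.44 Å (bond order 0.14).

There the two forming bonds have come 40% of their way on the mean; in its class, 251 steps computed alike, the median is 33% and eight of ten lie between 26% and 44%: this step lies inside that span.

Up to a reaction energy of -30.8 kcal/mol, their median, these steps make up the more downhill half, with saddle points at a median of 28%; the other half at 39%: in this class the bonds have come less far at the saddle points of the more downhill steps; this step is of the less downhill half.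

Three classes, computed alike and ordered by their median reaction energies, each with that median and, behind it, the median of how far the bonds have come at its saddle points: a 1,3-dipolar cycloaddition of an azide to an alkyne, 145 steps: -66.6 kcal/mol, 22%; this step's class, 251 steps: -30.8 kcal/mol, 33%; an electrocyclic ring opening of a cyclobutenone to a vinylketene, 632 steps: -1.5 kcal/mol, 59%.

In 97 of every 100 steps of this step's class the bond that stands in C7-C8's place is further along at the saddle point than the one in C1-O3's, in 0 the other way round; in 3 the two are level or no call can be made; in this step C7-C8 is the further along.

In this step's class the bonds have come within 11 points of the class's median in eight of ten or more of the steps: so much to allow for on a next step of the class; less far the more downhill that next step is.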